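Student: How high is the barrier of this step, and how far does that number differ from level to level?

Tutor: Let us begin with the drawing itself: `Clc1ccc([C:9](=[S:1])[O:2][c:8]2ccccc2)cc1>>Clc1ccc([C:9]([S:1][c:8]2ccccc2)=[O:2])cc1`. On the left, C9 carries three groups: S1 by a double bond, O2 by a single bond, and a benzene ring bearing chlorine at its para position. O2 is also bonded to C8, a carbon of a phenyl ring with no substituent. On the right, that phenyl ring sits on S1 through C8, and O2 is doubly bonded to C9. The chlorinated ring stays on C9 throughout. Reading the two sides against each other, C8-S1 forms and C8-O2 breaks. O2-C9 rises to a double bond, and C9-S1 drops to a single bond. As drawn, from left to right, this step is a 1,3 shift of an aryl group from oxygen to sulfur in O-aryl thiono compounds.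

The saddle point and the minima on both sides were optimised at B3LYP-D3(BJ)/def2-SVP in gas phase, and each other level is a single point on those structures. Two questions stand open. How high does the saddle point lie above the reactant? And how far does that number differ from level to level?

What follows is electronic energy at B3LYP-D3(BJ)/def2-SVP in the gas phase, with each barrier counted from the reactant at its lowest located minimum, wherever nothing else is named. For the saddle point of this aryl transfer, the calculation finds a 42.1 kcal/mol barrier at B3LYP-D3(BJ)/def2-SVP in the gas phase, in electronic energy, above the reactant at its lowest located minimum. The first single point on these structures brings a 42.3 kcal/mol barrier at B3LYP/def2-SVP//B3LYP-D3(BJ)/def2-SVP in the gas phase, in electronic energy, above the reactant at its lowest located minimum. The next one brings a 46.3 kcal/mol barrier at ωB97X-D/def2-SVP//B3LYP-D3(BJ)/def2-SVP in the gas phase, in electronic energy, above the reactant at its lowest located minimum. The last one brings a 43.8 kcal/mol barrier at ωB97X-D/def2-TZVP//B3LYP-D3(BJ)/def2-SVP in the gas phase, in electronic energy, above the reactant at its lowest located minimum.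

Now compare the two ends of the path, taking the levels in the same order. The optimised minima show a -9.0 kcal/mol reaction energy at B3LYP-D3(BJ)/def2-SVP in the gas phase, in electronic energy, between the reactant and the product, each at its lowest located minimum. The first single point assigns the step a -8.8 kcal/mol reaction energy at B3LYP/def2-SVP//B3LYP-D3(BJ)/def2-SVP in the gas phase, in electronic energy, between the reactant and the product, each at its lowest located minimum. The next one assigns it a -8.9 kcal/mol reaction energy at ωB97X-D/def2-SVP//B3LYP-D3(BJ)/def2-SVP in the gas phase, in electronic energy, between the reactant and the product, each at its lowest located minimum. The last one assigns it a -11.5 kcal/mol reaction energy at ωB97X-D/def2-TZVP//B3LYP-D3(BJ)/def2-SVP in the gas phase, in electronic energy, between the reactant and the product, each at its lowest located minimum.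

That leaves the barrier differences, each taken against the level of the geometry. The dispersion term comes up for the first pair of levels. At B3LYP-D3(BJ)/def2-SVP, in electronic energy, the D3(BJ) dispersion term moves the barrier, counted from the reactant at its lowest located minimum, by 0.2 kcal/mol: the two values count as about the same. For the next level, from B3LYP-D3(BJ)/def2-SVP to ωB97X-D/def2-SVP//B3LYP-D3(BJ)/def2-SVP the barrier, counted from the reactant at its lowest located minimum, rises by 4.2 kcal/mol; both barriers are in electronic energy in the gas phase. For the last level, from B3LYP-D3(BJ)/def2-SVP to ωB97X-D/def2-TZVP//B3LYP-D3(BJ)/def2-SVP the barrier, counted from the reactant at its lowest located minimum, rises by 1.7 kcal/mol; both barriers are in electronic energy in the gas phase.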